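Which groups sit at the reacting atoms? The reaction as drawn is `C[C:9]#[N+:5][CH-:3]/[CH:7]=[C:2](/c1ccccc1Cl)[CH3:10]>>C/[CH:9]=[N:5]/[CH:3]=[CH:7]\[C:2](c1ccccc1Cl)=[CH2:10]`.

On the left, C9 is the nitrile carbon and carries a methyl group. C10 is the carbon of a second methyl group, and H10 is one of its three hydrogens. That methyl group stands on C2, which also bears an ortho-chlorophenyl group.

The step drawn here, read from left to right, is a [1,6] shift of hydrogen from a methyl group, cis to the dipole on the far carbon of the vinyl group, to the nitrile carbon of a C-vinyl nitrile ylide, giving a 2-azatriene.

What is the molecule on each side? The reactant is a neutral molecule with separated formal charges: plus on N5 and minus on C3. The product is an open chain running from C9 through N5, C3, C7 and C2 to C10. It has three double bonds in that chain and carries no formal charge.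

Which bonds are new, and which are gone? H10-C9 forms and H10-C10 breaks. C9 thereby gains a hydrogen, and C10 is left as a methylene end. C10-C2 rises to a double bond. C2-C7 drops to a single bond. C7-C3 rises to a double bond.

What becomes of the nitrile link? The triple bond drawn between the nitrile carbon and the nitrogen on the left is a double bond on the right.

The class is one in which one molecule becomes another; geometries, harmonic frequencies and energies are all computed at B3LYP-D3(BJ)/def2-SVP in the gas phase; both reaction energies are taken between the reactant and the product, each at its lowest located minimum, the reactant side's energy being taken off the product side's; the free energies refer to 298.15 K and to ideal gases at 1 atm each; by the entropy term is meant minus the temperature times the step's change of entropy: plus where entropy falls, minus where it rises.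

This step's reaction energy: -21.2 kcal/mol in electronic energy, -20.0 kcal/mol in free energy; the correction is +1.2 kcal/mol.

+1.0 kcal/mol is the entropy term by itself: with the count of molecules unchanged, translation carries over and rotation nearly so; what is left of the correction, +0.2 kcal/mol, is zero-point energy and thermal enthalpy.

For the 17,607 computed steps of whatever class in which one molecule becomes another, the largest with 26 non-hydrogen atoms, the median correction is +0.1 kcal/mol, four in five from -1.6 kcal/mol to +3.1 kcal/mol; a step of an unknown class can go by the rule by the count of molecules: its electronic reaction energy alone, with a margin of 3.0 kcal/mol.

For the 166 steps counted in this class alone the correction has a median of +2.2 kcal/mol and spans +1.3 kcal/mol to +3.2 kcal/mol in four cases of five; this step's own correction lies under that range.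

On a further step of the class the estimate of the reaction energy in free energy is its electronic reaction energy plus 2.2 kcal/mol, with a margin of 1.0 kcal/mol, that range's farthest reach from its median, which covers at least four in five of the counted steps; a margin here is on the correction alone, not on the reaction energy's own accuracy.

This step by the count of molecules: -21.2 kcal/mol unchanged, against -20.0 kcal/mol from the calculation, a gap of 1.2 kcal/mol, inside the count's margin of 3.0 kcal/mol.

The class's rule, worked likewise: -21.2 kcal/mol plus 2.2 kcal/mol gives -19.0 kcal/mol, and that lies 1.0 kcal/mol from the computed -20.0 kcal/mol, inside the class's margin of 1.0 kcal/mol; of the two the class's rule lands nearer; a step beyond the end of the class's range that lies nearer the median can still lie inside the class's margin, which is that range's longer side.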